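In `COC(=O)[N-:3][N+:7](C)=[CH2:1].CO[C:4](C)=[CH2:9]>>COC(=O)[N:3]1[N:7](C)[CH2:1][C@:4](C)(OC)[CH2:9]1` the bonds to be made are C1-C4 and N3-C9. As drawn, from left to right, this step is a 1,3-dipolar cycloaddition of an azomethine imine to an alkene. The azomethine imine `[CH2:1]=[N+:7](C)[N-:3]C(=O)OC` carries the formal negative charge on N3 and the formal positive charge on N7. N3 also bears a methoxycarbonyl group, and N7 bears a methyl group, a single bond to N3 and a double bond to the methylene carbon C1. The alkene `[CH2:9]=[C:4](C)OC` has a methyl group and a methoxy group on C4, and its other carbon, C9, is a methylene carbon. C1-N7 and C4-C9 each drop to a single bond. The product `COC(=O)[N:3]1[CH2:9][C@@:4](C)(OC)[CH2:1][N:7]1C` is a saturated five-membered ring in which the azomethine imine supplies N3, N7 and C1 and the alkene supplies C4 and C9; it carries neither formal charge. C4 is a stereocentre in the product, bonded to C1, C9, the methyl group and the methoxy group, and it is drawn with one defined configuration. Every barrier is taken from the separated molecules; barriers are told in electronic energy, at B3LYP-D3(BJ)/def2-SVP; no structure was relaxed in a solvent model: each such model acts on the gas-phase geometries as they are. In a conductor-like polarizable continuum model of acetonitrile this step's barrier is 13.7 kcal/mol; in the SMD (solvation model based on density) continuum model of acetonitrile it is 13.0 kcal/mol; that makes a shift of -0.7 kcal/mol. Taking the 247 counted steps of the class together, the barrier shifts by a median of -0.7 kcal/mol, in eight of ten steps by -1.2 kcal/mol to -0.4 kcal/mol; this step is one of the counted; it lies within that span. As for a further step of this class, the estimate of the barrier in the SMD model of acetonitrile is the value in the conductor-like model of acetonitrile less 0.7 kcal/mol; the margin that goes with the estimate is 0.5 kcal/mol (so far does the span reach from its median); the margin tells how well the one model's barrier can stand in for the other's, nothing on either model's accuracy; at 0.5 kcal/mol the margin is over half of the median's 0.7 kcal/mol: the rule says which way the barrier shifts rather than how far. For the step at hand, 13.7 kcal/mol less 0.7 kcal/mol gives 13.0 kcal/mol, the very value computed in the SMD model of acetonitrile, to the tenth; had nothing been taken off, 0.7 kcal/mol would lie between the two.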